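Look first at what is hanging on the working atoms. The nitrone `C/[N+:2]([O-:6])=[CH:7]/C#N` has a methyl group on N2, and that nitrogen carries a formal positive charge, while O6 next to it carries a formal negative charge. Its carbon end, C7, holds one hydrogen and a cyano group. The partner is dimethylcyanamide, `CN(C)[C:5]#[N:8]`, where C5 bears a dimethylamino group and N8 carries nothing but its triple bond to C5. Read as a drawing, the nitrone offers a run of three atoms, C7, N2 and O6, and the cyanamide offers a run of two, C5 and N8. The two ends of one run meet the two ends of the other: N8 joins C7 in the new bond C7-N8, and O6 joins C5 in the new bond O6-C5. In the same step C7-N2 drops to a single bond and N8-C5 drops to a double bond. The product `CN(C)[C:5]1=[N:8][C@@H:7](C#N)[N:2](C)[O:6]1` has a new ring of five atoms; C5 now bears O6 beside its dimethylamino group, C7 now holds N8 and N2 by single bonds, and N2 and O6 have no formal charge. Of this reaction's class 32 reactions are computed by us and summarised on a card (the numbers of one class's reactions, counted together); each is, as drawn, a 1,3-dipolar cycloaddition of a nitrone to a nitrile; without exception they pair a nitrone with a cyanoformate ester, a carbamoyl cyanide, a sulfonyl cyanide or an N,N-disubstituted cyanamide. Measured from the separated molecules, every barrier here is an electronic energy at ωB97M-V/def2-TZVP//B3LYP-D3(BJ)/def2-SVP in the gas phase. With 7.8 kcal/mol as their median, eight of ten of the card's barriers fall between 3.2 kcal/mol and 12.9 kcal/mol. With each member left out in turn, the median of the others misses its barrier by 3.6 kcal/mol on the mean and comes within two kcal/mol for 19% of them. Made without this reaction, the estimate is 7.4 kcal/mol. The barrier that the calculation finds for this reaction is 13.4 kcal/mol. This barrier lies over the upper end of the span in which eight of ten of the card's barriers lie. Estimate and calculation lie 6.0 kcal/mol apart, the estimate too low; on the mean the card errs by 3.6 kcal/mol, so this miss is the larger. At the saddle point, C7-N8 measures 1.98 Å to 2.14 Å in eight of ten of the card's reactions, 2.07 Å by the card's estimate and 2.04 Å in the calculation; O6-C5 measures 1.76 Å to 1.98 Å in eight of ten of the card's reactions, 1.82 Å by the card's estimate and 1.99 Å in the calculation.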